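`C/[CH:2]=[N+:5](/C)[O-:7].CCN(C)[C:3]#[N:1]`

C2-N1 and O7-C3 are the two bonds that have to be made in `C/[CH:2]=[N+:5](/C)[O-:7].CCN(C)[C:3]#[N:1]>>CCN(C)[C:3]1=[N:1][C@@H:2](C)[N:5](C)[O:7]1`. The step drawn here, read from left to right, is a 1,3-dipolar cycloaddition of a nitrone to a nitrile.

What are the two molecules on the left? In the nitrone, C2 is double-bonded to N5, and N5 is singly bonded to O7. N5 has a formal positive charge and O7 a formal negative one. C2 bears one hydrogen and a methyl group, and N5 bears a methyl group. The nitrile has a triple bond between C3 and N1. N1 is a terminal atom with no substituent, and C3 bears an amino nitrogen with an ethyl group and a methyl group.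

What stands on the right? There is one molecule, with a five-membered ring running through O7, C3, N1, C2 and N5. It has no formal charges. C2, bonded to N1 and N5 and bearing its hydrogen and methyl group, is a stereocentre as drawn.

What becomes of the multiple bonds? C2-N5 drops to a single bond. N1-C3, triple in the nitrile, is a double bond in the product. No bond between the drawn atoms is gone outright.

All energies are electronic energies in the gas phase; reaction energies are differences between the separate, relaxed molecules of the two sides; one set of geometries, optimised at B3LYP-D3(BJ)/def2-SVP, serves both levels. This step's reaction energy is -35.3 kcal/mol at B3LYP-D3(BJ)/def2-SVP and -26.6 kcal/mol at B3LYP-D3(BJ)/def2-TZVP; that is a shift of +8.7 kcal/mol. Over 67 counted steps of this class, the shift has a median of +7.3 kcal/mol, eight of ten from +6.0 kcal/mol to +8.2 kcal/mol; this step, one of those counted, lies over that span. For a further step in this class, its reaction energy at B3LYP-D3(BJ)/def2-SVP plus 7.3 kcal/mol stands for the one at B3LYP-D3(BJ)/def2-TZVP; the margin is 1.3 kcal/mol (how far the span above reaches from its median); what the margin covers is the shift's spread among the counted steps, not the error of either level. For this step the rule yields -35.3 kcal/mol plus 7.3 kcal/mol, that is -28.0 kcal/mol; at B3LYP-D3(BJ)/def2-TZVP the calculation gives -26.6 kcal/mol, 1.4 kcal/mol away, outside the margin.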